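What can the drawing itself tell us? Here is the step: `C/[CH:8]=[CH:5]\[CH:4]=[CH2:7].FC(F)[CH:2]=[O:9]>>C[C@@H:8]1[CH:5]=[CH:4][CH2:7][C@@H:2](C(F)F)[O:9]1`. C8 carries a methyl group, and C7 is a bare methylene end. C2 carries the difluoromethyl group and is double-bonded to O9. Which bonds have to change? C7-C2 forms, and C8-O9 forms. C4-C5 rises to a double bond, while C2-O9, C7-C4 and C5-C8 each drop to a single bond. A six-membered ring closes.

The step drawn here, read from left to right, is a hetero-Diels-Alder reaction of a diene with a heterodienophile.

What should anyone expect before a calculation? One would expect the difluoromethyl group to pull electron density from the carbonyl and to lower its accepting orbital. The forecaster reasoned that the methyl group would work against the step by hampering the diene shape that the reaction needs. It also reasoned that carbonyl partners should react less readily than comparably activated alkenes. The forecaster concluded that the fluorines should temper this reluctance. For the overall energy, the forecaster argued that trading a carbonyl pi bond for new single bonds should release energy. It expected less release than in an all-carbon case because the carbonyl pi bond should be strong.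

A number needs its convention stated. The level is ωB97M-V/def2-TZVP//B3LYP-D3(BJ)/def2-SVP in the gas phase, the energies are given in electronic energy and a barrier is counted from the separated molecules, unless something else is named. The saddle point stands at a barrier of 22.2 kcal/mol above the separated molecules, in electronic energy at ωB97M-V/def2-TZVP//B3LYP-D3(BJ)/def2-SVP in the gas phase. The blind forecast of 18.5 kcal/mol for the barrier in electronic energy above the separated molecules at ωB97M-V/def2-TZVP//B3LYP-D3(BJ)/def2-SVP in the gas phase lies 3.7 kcal/mol under the calculated value.

But which energy is that? Zero-point energy is the vibrational energy that a molecule keeps even at absolute zero. With that term the climb stands at a barrier of 24.3 kcal/mol above the separated molecules, in electronic energy with zero-point energy at ωB97M-V/def2-TZVP//B3LYP-D3(BJ)/def2-SVP in the gas phase. Enthalpy comes next, with a barrier of 23.2 kcal/mol above the separated molecules, in enthalpy at ωB97M-V/def2-TZVP//B3LYP-D3(BJ)/def2-SVP in the gas phase. Free energy brings a barrier of 37.8 kcal/mol above the separated molecules, in free energy (harmonic, 1 atm) at ωB97M-V/def2-TZVP//B3LYP-D3(BJ)/def2-SVP in the gas phase. The low modes, treated after Grimme, give a barrier of 38.2 kcal/mol above the separated molecules, in free energy (low modes after Grimme, 1 atm) at ωB97M-V/def2-TZVP//B3LYP-D3(BJ)/def2-SVP in the gas phase. The standard state remains: the harmonic treatment gives a barrier of 35.9 kcal/mol above the separated molecules, in free energy (harmonic, 1 M) at ωB97M-V/def2-TZVP//B3LYP-D3(BJ)/def2-SVP in the gas phase, and the low-mode treatment gives a barrier of 36.3 kcal/mol above the separated molecules, in free energy (low modes after Grimme, 1 M) at ωB97M-V/def2-TZVP//B3LYP-D3(BJ)/def2-SVP in the gas phase.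

What happens if the geometries stay and the method changes? On the geometries optimised at B3LYP-D3(BJ)/def2-SVP, the saddle point's and those of the minima on both sides, the barrier in electronic energy above the separated molecules in the gas phase comes to 16.0 kcal/mol at B3LYP-D3(BJ)/def2-SVP, 15.3 kcal/mol at B3LYP-D3(BJ)/6-31G(d), 14.4 kcal/mol at PBE0-D3(BJ)/def2-SVP, 23.6 kcal/mol at ωB97X-D/def2-TZVP and 22.2 kcal/mol at ωB97M-V/def2-TZVP. Measured against the geometry's own level, in electronic energy in the gas phase, the change from B3LYP-D3(BJ)/def2-SVP to ωB97X-D/def2-TZVP//B3LYP-D3(BJ)/def2-SVP raises the barrier, counted from the separated molecules, by 7.6 kcal/mol. Next, in electronic energy in the gas phase, the change from B3LYP-D3(BJ)/def2-SVP to PBE0-D3(BJ)/def2-SVP//B3LYP-D3(BJ)/def2-SVP lowers the barrier, counted from the separated molecules, by 1.6 kcal/mol. The remaining comparison: in electronic energy in the gas phase, the change from B3LYP-D3(BJ)/def2-SVP to B3LYP-D3(BJ)/6-31G(d)//B3LYP-D3(BJ)/def2-SVP moves the barrier, counted from the separated molecules, by 0.7 kcal/mol: the two values count as about the same.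

What does a continuum around the molecules do? The barrier, counted from the separated molecules, moves by 0.0 kcal/mol on the way from the gas phase into a conductor-like polarizable continuum model of acetonitrile, at B3LYP-D3(BJ)/def2-SVP, in electronic energy: the two values count as about the same, and the barrier, counted from the separated molecules, moves by 0.2 kcal/mol on the way from the gas phase into the SMD (solvation model based on density) continuum model of acetonitrile, at B3LYP-D3(BJ)/def2-SVP, in electronic energy: the two values count as about the same. For the other medium, the barrier, counted from the separated molecules, moves by 0.0 kcal/mol on the way from the gas phase into a conductor-like polarizable continuum model of toluene, at B3LYP-D3(BJ)/def2-SVP, in electronic energy: the two values count as about the same, and the barrier, counted from the separated molecules, moves by 0.1 kcal/mol on the way from the gas phase into the SMD (solvation model based on density) continuum model of toluene, at B3LYP-D3(BJ)/def2-SVP, in electronic energy: the two values count as about the same.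

Where does the step lead? The path ends with a reaction energy that comes to -33.0 kcal/mol between the minima at the two ends of the path, in electronic energy at ωB97M-V/def2-TZVP//B3LYP-D3(BJ)/def2-SVP in the gas phase. The two sides show a reaction energy that comes to -35.5 kcal/mol between the separate, relaxed molecules of the two sides, in electronic energy at ωB97M-V/def2-TZVP//B3LYP-D3(BJ)/def2-SVP in the gas phase. The blind forecast of -24.0 kcal/mol for the reaction energy in electronic energy between the separate, relaxed molecules of the two sides at ωB97M-V/def2-TZVP//B3LYP-D3(BJ)/def2-SVP in the gas phase lies 11.5 kcal/mol over the calculated value.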